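The forecaster thought of a ring at once. I write the step down as drawn: `C/[C:8]([N:1]=[N+:5]=[N-:7])=[N:9]\c1ccc(-c2ccc(F)cc2)cc1>>C[c:8]1[n:1][n:5][n:7][n:9]1-c1ccc(-c2ccc(F)cc2)cc1`. As drawn, from left to right, this step is an azide-tetrazole ring closure.

I read the left side. C8 is double-bonded to N9. C8 also holds the methyl group and the azide chain of N1, N5 and N7. N9 holds the biphenyl group, and the outer ring of that group carries the fluorine. I read the right side. The product has a five-membered ring of one carbon and four nitrogens. Its members are C8, N1, N5, N7 and N9. I count one new bond: N9-N7 forms. C8-N1, N9-C8, N1-N5 and N5-N7 stay in place and change order.

I follow the reasoning from the structures now. The forecaster reasoned that no bond had to break, so the closure should come easily. It reasoned that the cost would lie in bending the azide chain, twisting the imine part and freezing the rotations of the chain. The forecaster expected the biphenyl group on N9 to lose some conjugation along the path, and that should add slightly to the barrier. The forecaster judged the open chain and the ring to be finely balanced, so the product side should not lie steeply below the start. The forecaster inferred a central transition state from that balance. The forecaster expected N9-N7 at that point to stay clearly longer than the final bond and to sit inside van der Waals contact. The forecaster concluded with one figure for the barrier, one figure for N9-N7 and a central geometry.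

Now I open the calculation. What follows is free energy (low modes after Grimme, 1 atm) at M06-2X/def2-TZVP on geometries from B3LYP-D3(BJ)/def2-SVP in the gas phase wherever nothing else is named, with each barrier counted from the minimum at the reactant end of the path. I want the saddle point itself settled before anything else. It has a single imaginary frequency of 261i cm-1. I commit to that structure and turn to the barrier. The calculation gives a barrier in free energy (low modes after Grimme, 1 atm) above the minimum at the reactant end of the path at M06-2X/def2-TZVP//B3LYP-D3(BJ)/def2-SVP in the gas phase that comes to 17.8 kcal/mol. The blind forecast of 22.0 kcal/mol for the barrier in free energy (low modes after Grimme, 1 atm) above the minimum at the reactant end of the path at M06-2X/def2-TZVP//B3LYP-D3(BJ)/def2-SVP in the gas phase came out 4.2 kcal/mol too high. For the whole step I note a reaction energy of -12.7 kcal/mol in free energy (low modes after Grimme, 1 atm) between the minima at the two ends of the path at M06-2X/def2-TZVP//B3LYP-D3(BJ)/def2-SVP in the gas phase. At this level the ring lies further below the open chain than the forecaster expected.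

Now the new bond. I start from the finished ring, with N9-N7 at 1.36 Å at the product end of the path. Then I step back to the transition state and find N9-N7 at 2.16 Å at the transition state. The forecast of 1.95 Å for N9-N7 came out 0.21 Å too short.

I still need the electrons. By bond order is meant the Wiberg bond order in the IAO basis, by charge the IAO charge, at B3LYP-D3(BJ)/def2-SVP. I take the two atoms of the new bond in turn. N9 has -0.32 e on N9 at the reactant end of the path and -0.24 e on N9 at the transition state. N7 has -0.12 e on N7 at the reactant end of the path and -0.07 e on N7 at the transition state.

Next I trace the path as a whole. Along the path the bonds change in one stage. I stop at the saddle point and take the bonds one by one. The new bond shows a bond order of 0.33 for N9-N7 at the transition state. N9-N7 has made 25% of its change in bond order. Three of the others stand at a bond order of 1.15 for C8-N1, a bond order of 1.67 for N9-C8 and a bond order of 2.21 for N5-N7. The blind forecast that the transition state would be central does not hold: this is an early transition state.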